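`C[CH:9](O)[CH:3](O)[CH:1](N)[O:5]O`

The ring of atoms in which the bonds change has four members at the saddle point: C1, C9, C3 and O5. The reaction as drawn is `C[CH:9](O)[CH:3](O)[CH:1](N)[O:5]O>>C[CH:9](O)[CH:1](N)[CH:3](O)[O:5]O`. What changes in this step is this: a carbon-carbon bond forms, a carbon-oxygen bond forms, a carbon-carbon bond breaks and a carbon-oxygen bond breaks; the class of this step holds steps that start from one molecule, taken from two public data sets and computed anew, that share one pattern of such changes with it. The sorting looks at the changing bonds and at which of them share an atom, at nothing beyond in the molecule; the members hold up to 10 non-hydrogen atoms.

What is the reactant? It is a chain of four carbons that ends in a hydroperoxy group. A methyl group stands on C9, which also bears a hydroxyl group and one hydrogen. C9 is joined to C3, which bears a hydroxyl group and one hydrogen of its own. C3 is joined to C1, the last carbon of the chain, which bears an amino group, one hydrogen and O5. O5 carries a further oxygen, and that oxygen bears a hydrogen.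

Which bonds change between the labelled atoms? C3-C9 breaks and C1-O5 breaks. C1-C9 forms and C3-O5 forms.

What is new in the product? The carbon chain now reads C9, C1, C3, with the hydroperoxy group at its end on C3. C1 now bears the amino group, one hydrogen, C9 and C3. C3 now bears its hydroxyl group, one hydrogen, C1 and O5, which places two oxygens on that carbon.

Measured from the minimum at the reactant end of the path, the two barriers share one level, B3LYP-D3(BJ)/def2-SVP in the gas phase, which also gave geometries and harmonic frequencies; in this class one molecule passes through the saddle point. To the electronic barrier is added the change in zero-point energy, the energy that a molecule's vibrations keep even at absolute zero. With zero-point energy the barrier of this step reads 73.3 kcal/mol, in electronic energy 77.4 kcal/mol: they differ by the correction, -4.1 kcal/mol. Among 92 steps of this class the correction runs from -5.2 kcal/mol to -3.1 kcal/mol in four cases of five, with -4.3 kcal/mol as its median; the step told here lies inside that range. Taking 4.3 kcal/mol off the electronic barrier of each of these steps gave the one with zero-point energy to within 1.2 kcal/mol in at least four cases in five: the margin to keep. Here: 73.1 kcal/mol with the median correction, 73.3 kcal/mol by the calculation: 0.2 kcal/mol apart, inside the margin.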